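What happens to the bonds in this step, and how high is its barrier?

Start with the ring of six atoms at the saddle point of `FC(F)(F)O[C:6]([CH2:2][CH2:5][CH:7]=[CH2:1])=[CH2:3]>>FC(F)(F)O[C:6](=[CH2:2])[CH2:3][CH2:1][CH:7]=[CH2:5]`: it is a boat, and running around it you meet C1, C7, C5, C2, C6 and C3. Every bond that changes lies in that ring.

Now read the reactant along its chain. C3 is a terminal methylene, double-bonded to C6. C6 carries the trifluoromethoxy group through its oxygen and is also joined to C2. C2 is a methylene bonded to a second methylene, C5. C5 is bonded to C7, and C7 is double-bonded to the terminal methylene C1. So the chain holds two carbon-carbon double bonds, C6-C3 and C1-C7, with two saturated carbons, C2 and C5, between them. That chain is the frame of a Cope rearrangement.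

The two ends of the chain, C1 and C3, are the atoms that meet. C1-C3 forms, and C5-C2, the bond in the middle of the chain, breaks. The double bonds shift in the same step: C7-C5 rises to a double bond and C2-C6 rises to a double bond, and C1-C7 drops to a single bond and C6-C3 drops to a single bond.

Then read the product. C6 keeps the trifluoromethoxy group, and its double bond runs to C2, which is a terminal methylene. C6 is also joined to C3, C3 to C1 and C1 to C7, and C7 is double-bonded to the terminal methylene C5. The labels differ, but the connectivity is that of the reactant: with the labels removed, both sides read `C=CCCC(=C)OC(F)(F)F`. The step carries the molecule into itself.

What does this exchange of bonds cost?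

No structure was relaxed in a solvent: each number there rests on single points at the gas-phase geometries and is set against the gas phase; energies are electronic, at B3LYP-D3(BJ)/def2-SVP, the barrier counted from the minimum at the reactant end of the path; 0.5 kcal/mol or less counts as about the same. The calculation finds a barrier of 37.6 kcal/mol in the gas phase. In acetonitrile the conductor-like model lowers the barrier by 0.4 kcal/mol and SMD lowers it by 0.5 kcal/mol: both count as about the same as in the gas phase. In toluene the conductor-like model lowers the barrier by 0.2 kcal/mol and SMD lowers it by 0.2 kcal/mol: both count as about the same as in the gas phase. Acetonitrile and toluene leave the barrier about where the other does, 0.2 kcal/mol apart, both in the conductor-like model. The charges are IAO charges. The labelled atoms are the six carbons of the chain as drawn, C1, C2, C3, C5, C6 and C7, and the bonds that change at them are C1-C3, C5-C2, C7-C5, C2-C6, C1-C7 and C6-C3. The labelled atoms bear about as much charge, whatever its sign, at the transition state as at the reactant end of the path. In every 100 steps computed alike whose labelled atoms bear about as much charge, signs aside, at the transition state, acetonitrile in the conductor-like model lowers the barrier in 51, raises it in 16 and leaves it about the same in 33: this step belongs to the 33 with about the same barrier; in SMD acetonitrile leaves this step's barrier about the same.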